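Groups sit directly on the reacting atoms of `O=c1o[cH:2][cH:7][cH:5][cH:6]1.O=[N+]([O-])[CH:9]=[CH2:3]>>O=C1O[C@H:2]2[CH:7]=[CH:5][C@@H:6]1[C@H:9]([N+](=O)[O-])[CH2:3]2`: on the pyrone, the ring oxygen is bonded to C2 and the lactone carbonyl carbon to C6; on the alkene, the nitro group is bonded to C9, and the other alkene carbon, C3, is a methylene end. The step drawn here, read from left to right, is a Diels-Alder reaction of a 2-pyrone with an alkene. The pyrone `O=c1[cH:6][cH:5][cH:7][cH:2]o1` is a six-membered ring of five carbons and one oxygen, drawn with double bonds between C2 and C7 and between C6 and C5. Each of its four labelled carbons bears one hydrogen, and they form an unbroken chain running C2, C7, C5, C6, with C2 and C6 at its two ends. The alkene `[CH2:3]=[CH:9][N+](=O)[O-]` has its double bond between C9 and C3, with one hydrogen on C9 and two on C3. The product side holds one molecule, `O=C1O[C@H:2]2[CH:7]=[CH:5][C@@H:6]1[C@H:9]([N+](=O)[O-])[CH2:3]2`, a bridged bicyclic lactone in which every ring has six members. Two bonds are new on this side: C6-C9 and C2-C3. C7-C2 drops to a single bond, C6-C5 drops to a single bond, and C9-C3 drops to a single bond. C5-C7 rises to a double bond, the one carbon-carbon double bond of the product. The product is drawn with a defined configuration at C2, C6 and C9, each of which bears one hydrogen. Each reaction energy is the difference between the separate, relaxed molecules of the two sides: what the product side has, less what the reactant side has; in this class two molecules become one; a single level serves throughout, B3LYP-D3(BJ)/def2-SVP in the gas phase, for geometries and harmonic frequencies too; free energies are for ideal gases at 298.15 K, each species at 1 atm. The electronic reaction energy of this step, -27.8 kcal/mol, becomes -9.7 kcal/mol in free energy: the correction amounts to +18.1 kcal/mol. The entropy term alone comes to +14.6 kcal/mol: the product is one molecule where two moved and turned freely, and that motion is now vibration; zero-point energy and thermal enthalpy make up the other +3.5 kcal/mol of the correction. Class aside, over 22,021 computed steps in which two molecules become one, none larger than 28 non-hydrogen atoms, around a median of +18.1 kcal/mol, four in five of the corrections lie from +16.1 kcal/mol to +19.7 kcal/mol; for a step whose class is not counted, that gives: electronic reaction energy plus 18.1 kcal/mol, margin 2.0 kcal/mol. That count is mostly of cycloadditions, though, and a whole class of any kind can lie outside its margin, often at about 15 kcal/mol. +18.8 kcal/mol is the median correction of 317 counted steps of this one class; four in five of them lie from +18.1 kcal/mol to +19.5 kcal/mol; the step told here stands at the lower end of that range. The reaction energy in free energy of a further step of this class is estimated by its electronic reaction energy plus 18.8 kcal/mol, the margin being 0.7 kcal/mol, that range's farthest reach from its median; it is the correction's spread that the margin measures: how accurate the reaction energy is at this level is another matter. For this step the coarser estimate, -9.7 kcal/mol, meets the computed value to the tenth. The class's rule yields -27.8 kcal/mol plus 18.8 kcal/mol, that is -9.0 kcal/mol, and leaves 0.7 kcal/mol to the computed -9.7 kcal/mol: inside the class's margin of 0.7 kcal/mol; the nearer estimate is the coarser one.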